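What did the forecaster have to go on, and what was kept from it? It had the two reactants, `C[CH:9]=[CH2:3]` and `[H]/N=[CH:7]\[CH:5](C)C`, the two products, `C[C:5](C)=[C:7]=N` and `C[CH2:9][CH3:3]`, and the bonds that change. It had no length, no bond order and no energy.

The drawn structures say this much. H5 sits on C5, which also bears two methyl groups. H7 sits on C7, the carbon of the imine group. In the products both hydrogens are on the three-carbon chain. C9-H5 forms and C3-H7 forms, while H5-C5 breaks and H7-C7 breaks. The reacting atoms at the transition state form a ring of six atoms.

How high would the barrier be? The forecaster reasoned that two strong bonds from carbon to hydrogen are stretched at once, and it expected the ring of reacting atoms to offer no special help. It therefore expected a high barrier.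

Where would the transition state lie? The forecaster judged the two sides to be close in energy, so it expected a transition state near the middle.

How long would the breaking bonds be there? The forecaster thought that the two methyl groups on C5 weaken the tertiary bond to H5. It expected both breaking bonds to be clearly stretched, and it expected the bond at C5 to be stretched slightly further than the one at C7.

The energies are electronic energies at B3LYP-D3/TZVP in the gas phase, each side as the set optimised it, each molecule on its own: the energies and the saddle point come from the RGD1 data set, which assigned the saddle point to this reaction with a trained classifier and reports no path followed from it at a DFT level. Ours are the bond orders (Wiberg, IAO basis) and the IAO charges, at B3LYP-D3(BJ)/def2-SVP on the set's geometries.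

What has to be known about the geometry is the length of each breaking bond at the saddle point. For the bond at the carbon with the two methyl groups, the optimised structure has H5-C5 measuring 1.42 Å at the transition state. On that length, the forecast of 1.43 Å for H5-C5 is 0.01 Å longer than the calculated value and counts as a hit. The bond at the imine carbon comes next, with H7-C7 measuring 1.38 Å. The forecast of 1.40 Å for H7-C7 is 0.02 Å longer than the calculated value and counts as a hit. Set side by side: H5-C5 at the transition state, 1.42 Å, is longer than H7-C7, 1.38 Å.

And the two new bonds? C9-H5 at the transition state, 1.34 Å, and C3-H7, 1.35 Å, are about the same.

Lengths alone do not say how far a bond has changed, and the bond orders speak to that question. On the breaking pair: H5-C5 has made 55% of its change in bond order at the transition state, and H7-C7 has made 53% of its change in bond order. The forming pair is described likewise: C9-H5 has made 53% of its change in bond order, and C3-H7 has made 52% of its change in bond order. Over all four bonds, on average the four forming and breaking bonds stand at 54% of their change in bond order. As to the place of the saddle point between the two sides, the blind forecast that the transition state would be central holds: this is a central transition state.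

What remains are the energies. How do the two sides stand to one another? The calculation finds a 1.3 kcal/mol reaction energy. For the back reaction there is a reverse barrier of 55.9 kcal/mol above the separate products. In the forward direction the computed result is a barrier above the separate reactants that comes to 57.2 kcal/mol. The blind forecast of 45.0 kcal/mol for the barrier lies 12.2 kcal/mol under the calculated value.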